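Which bonds have to be made and which broken in `C=C[C:2]([CH:3]=[CH2:5])=[O:8].C1C[CH:1]=[CH:6]O1>>C=C[C:2]1=[CH:3][CH2:5][C@H:1]2CCO[C@H:6]2[O:8]1`? As drawn, from left to right, this step is a hetero-Diels-Alder reaction of a heterodiene with an alkene.

You make two new bonds, C5-C1 and O8-C6, and the drawing shows no bond lost outright. What becomes of the double bonds at the reacting atoms? C2-O8 drops to a single bond, C5-C3 drops to a single bond and C1-C6 drops to a single bond, while C3-C2 rises to a double bond.

Now take the molecules one at a time. The heterodiene is `C=C[C:2](=[O:8])[CH:3]=[CH2:5]`, divinyl ketone, and its reacting chain runs O8, C2, C3, C5. C2 is the carbonyl carbon, and it also carries the second vinyl group, which stands outside that chain. The alkene is `[CH:1]1=[CH:6]OCC1`, a dihydrofuran: a five-membered ring with its double bond between C1 and C6. What sits on those two carbons? C6 carries the ring oxygen, and C1 carries a ring methylene group.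

And on the right? You find one molecule, `C=C[C:2]1=[CH:3][CH2:5][C@H:1]2CCO[C@H:6]2[O:8]1`. A new six-membered ring holds O8, C2, C3, C5, C1 and C6, fused to the old five-membered ring through the two carbons of the former alkene. C6 now bears two oxygens, O8 and the ring oxygen. The drawing fixes the configuration at both C1 and C6.

A reaction energy here is the product side's energy less the reactant side's, taken between the separate, relaxed molecules of the two sides; throughout this class two molecules become one; a single level serves throughout, B3LYP-D3(BJ)/def2-SVP in the gas phase, for geometries and harmonic frequencies too; each species counts as an ideal gas at 1 atm, 298.15 K. In electronic energy the reaction energy is -37.5 kcal/mol, in free energy -18.9 kcal/mol: this step's correction comes to +18.6 kcal/mol. +14.9 kcal/mol is the entropy term by itself: two freely moving molecules have become one, which trades translation and rotation for vibration; zero-point energy and thermal enthalpy make up the other +3.7 kcal/mol of the correction. Leaving the class aside and counting all 22,021 computed steps in which two molecules become one, none larger than 28 non-hydrogen atoms, the median of the corrections is +18.1 kcal/mol and four in five fall between +16.1 kcal/mol and +19.7 kcal/mol; for a similar step of a class not counted here: add 18.1 kcal/mol to its electronic reaction energy; margin 2.0 kcal/mol. The margin is too narrow for some kinds of joining, though, whose correction is only about 15 kcal/mol. Among 174 counted steps of this class the median correction is +19.1 kcal/mol; +18.3 kcal/mol to +19.8 kcal/mol holds four in five; this step's own correction lies inside that range. The class's rule gives a further step's reaction energy in free energy as its electronic reaction energy plus 19.1 kcal/mol, give or take 0.8 kcal/mol (how far that range reaches from its median); both margins are on the correction between the two kinds of energy, neither on the level's own error. On this step the coarser rule gives -19.4 kcal/mol against -18.9 kcal/mol computed: 0.5 kcal/mol apart, inside the coarser rule's margin of 2.0 kcal/mol. The class's rule yields -37.5 kcal/mol plus 19.1 kcal/mol, that is -18.4 kcal/mol, and leaves 0.5 kcal/mol to the computed -18.9 kcal/mol: inside the class's margin of 0.8 kcal/mol; on this step neither rule is the closer.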